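The bonds that change are set out in this step: `[Pd:3]([Br:1])(<-[P:2](C(C)C)(C(C)C)C(C)C)[C@H:4](C(=O)OC)[CH2:5]c1cnc(NC(N/N=C/c2oc([N+]([O-])=O)cc2)=S)cc1>>[PdH:3]<-1([Br:1])(<-[P:2](C(C)C)(C(C)C)C(C)C)<-[CH:5](=[CH:4]1C(OC)=O)c1cnc(cc1)NC(=S)N/N=C/c1ccc([N+]([O-])=O)o1`. By the drawing, Pd3-H5 forms, and C5-H5 breaks; C5 joins Pd3 as part of the bound alkene. The drawing shows a beta-hydride elimination at palladium. In the drawing, C4 carries a methyl ester, and C5 carries a pyridine ring whose thiosemicarbazone side chain ends in a nitrofuran ring. Behind both geometries and energies stands the neural network potential OrbMol v2.

What sits on the metal? In the starting complex Pd3 bears triisopropylphosphine and bromide. The end form holds hydride, bromide, phosphine and the alkene together on Pd3. Does the alkyl chain touch the metal anywhere beyond C4? At the start H5 and C5 are held by Pd3 in an agostic contact, which the drawing leaves out. Where do the ligands stand around the metal? At the start C4 stands across Pd3 from P2, at the end the former H5 from Br1, and no rearranged form was examined. How do the ester and the pyridine ring lie on the alkene? At the end the two groups on the bound alkene stand on opposite sides of the double bond.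

How far has the moving hydrogen travelled at the transition state? C5-H5 goes from 1.20 Å before the step to 1.67 Å at the saddle, and Pd3-H5 runs from 1.56 Å in the transition structure to 1.53 Å after the step. What happens between the metal and the carbon pair? Pd3-C5 runs from 2.29 Å before the step to 2.24 Å at the transition state, and Pd3-C4 is 2.04 Å before the step, 2.14 Å in the transition structure and 2.25 Å after the step. At the transition state C4-C5 measures 1.41 Å; it is 1.49 Å before the step and 1.37 Å after the step. What do the two ligands do along the way? Pd3-P2 moves from 2.36 Å before the step to 2.31 Å at the saddle point and to 2.27 Å after the step, and at the transition state Pd3-Br1 reads 2.49 Å; it is 2.44 Å before the step and 2.53 Å after the step. What is the angle at the moving hydrogen? At the transition state the angle C5-H5-Pd3 is 88°, after the step 72°.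

The energies rest on the following basis. OrbMol v2 aims to copy ωB97M-V/def2-TZVPD; a small network taught at this level on similar steps corrected the electronic energies. The profile can now be read in turn. Gas-phase electronic energy is meant, measured from the starting form, unless said otherwise. This step has a 2.8 kcal/mol barrier in electronic energy. A single initial conformer lies behind the barrier. It also carries a barrier that comes to 2.0 kcal/mol in free energy (298 K, one atmosphere, low modes treated after Grimme). The thermal terms come from the potential without the correction. The end minus the start comes to 0.5 kcal/mol in electronic energy, and the two count as level, and the free energy of the step at 298 K comes to -0.2 kcal/mol. One barrier of the step, forward or back, is near the error of the method. The electronic energies hold no zero-point energy, and a hydrogen moves in this step.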